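`C[CH:9]=[N+:3]=[N-:4].c1coc([C:5]#[CH:8])n1>>C[C@H:9]1[N:3]=[N:4][C:5](c2ncco2)=[CH:8]1`

`CN(C)C(=O)[CH:9]=[N+:3]=[N-:4].c1coc([C:5]#[CH:8])n1>>CN(C)C(=O)[C@@H:9]1[N:3]=[N:4][C:5](c2ncco2)=[CH:8]1`

Read from left to right, both reactions drawn here are of one class: each is a 1,3-dipolar cycloaddition of a diazo compound to an alkyne.

The single change between the two structures is the group on C9. The methyl member carries a methyl group there; the dimethylcarbamoyl member carries a dimethylcarbamoyl group, whose carbonyl carbon is bonded to C9 and also bears a dimethylamino nitrogen. In each diazo compound, C9 also holds one hydrogen and is doubly bonded to N3, the central nitrogen of the diazo unit, and N4 is the terminal nitrogen. The partner is the same molecule in both reactions: an oxazole ring joined, through the carbon between its oxygen and its nitrogen, to the alkyne carbon C5. The other alkyne carbon, C8, is the terminal one and carries a hydrogen. Two bonds form in each member: C9-C8 and N4-C5. No bond breaks as drawn. C9-N3 drops to a single bond, and C8-C5 changes from a triple bond to a double bond. The varied group therefore stands directly on a reacting atom, C9, which gains a bond to carbon. Each product is a five-membered ring of C9, N3, N4, C5 and C8, with double bonds N3-N4 and C5-C8. C5 keeps the oxazole ring, and C9 is now a saturated ring carbon that bears its hydrogen and the methyl or dimethylcarbamoyl group.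

The zero of both barriers is the separated molecules; the numbers compared are electronic energies at B3LYP-D3(BJ)/def2-SVP; no structure is optimised anew in the solvent model: the geometries are the gas-phase ones; no lower barrier is named where the two lie within 1.0 kcal/mol.

In the gas phase one finds a barrier of 8.3 kcal/mol for the methyl member and of 13.2 kcal/mol for the dimethylcarbamoyl member; the gap is 4.9 kcal/mol, and the lower barrier is the methyl member's.

In a conductor-like polarizable continuum model of toluene the calculation gives 7.9 kcal/mol for the methyl member and 14.4 kcal/mol for the dimethylcarbamoyl member: the two lie 6.5 kcal/mol apart, and the methyl member has the lower barrier.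

From the gas phase to the conductor-like model of toluene the methyl member's barrier moves by -0.4 kcal/mol and the dimethylcarbamoyl member's by +1.2 kcal/mol; with its sign, as the dimethylcarbamoyl member's barrier less the methyl member's, the gap reads +4.9 kcal/mol and then +6.5 kcal/mol: a move of 1.6 kcal/mol.

With 326 pairs of 312 reactions of this class counted, a barrier's move has a median size of 0.9 kcal/mol, a gap's move one of 0.3 kcal/mol, and eight of ten gaps move by no more than 0.7 kcal/mol; among the 225 pairs with a called gap in the gas phase the order is the same in the conductor-like model of toluene for 211, the other way round for none and too close to call for 14; the count takes in this pair too.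

Turning to a further pair of the class, the gap in the gas phase stands for the gap in the conductor-like model of toluene, give or take 0.7 kcal/mol in eight cases of ten; the barriers themselves move at least twice as far: 0.9 kcal/mol in the median against 0.3 kcal/mol; these numbers are on the change of medium alone, not on how true the continuum model is.

This pair's gap moves by 1.6 kcal/mol, beyond the allowance of 0.7 kcal/mol; and the order stands: the lower barrier is the methyl member's in the gas phase and in the conductor-like model of toluene.

How often such an estimate holds was counted on some computed cases of the class; for further cases it may hold less often.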